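`Br[C:6]([CH:4]=[CH2:8])=[CH2:5].C[C:7](C1CC1)=[S:1]>>C[C@:7]1(C2CC2)[CH2:8][CH:4]=[C:6](Br)[CH2:5][S:1]1`

`Br[C:6]([CH:4]=[CH2:8])=[CH2:5].COC[C:7](C)=[S:1]>>COC[C@@:7]1(C)[CH2:8][CH:4]=[C:6](Br)[CH2:5][S:1]1`

The two reactions drawn here belong to one class: read from left to right, each is a hetero-Diels-Alder reaction of a diene with a thiocarbonyl compound.

The same diene enters both reactions: a butadiene that carries bromine on the inner carbon C6, with C4 as its other inner carbon and the methylene carbons C5 and C8 at its two ends. The same reacting unit stands in both partners as well: a thioketone whose carbon C7 is double-bonded to sulfur S1 and carries one methyl group. In the cyclopropyl member and in the methoxymethyl member alike, two new bonds form, C8-C7 and C5-S1, and no bond breaks. C7-S1 drops to a single bond, as do C6-C5 and C8-C4, while C4-C6 rises to a double bond. The one group that changes is the second substituent on C7. In the cyclopropyl member it is a three-membered carbon ring joined to C7 through one ring carbon; in the methoxymethyl member it is a methylene carbon bonded to C7 and carrying a methoxy oxygen. This group sits directly on C7, a reacting atom that gains a bond. Each product is a dihydrothiopyran, a six-membered ring of S1, C5, C6, C4, C8 and C7. Sulfur is bonded to C5 and C7, bromine remains on the ring alkene carbon C6, and C7 is a saturated ring carbon holding the methyl group and the varied group.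

For either member a barrier is the height above the separated molecules; the geometries come from B3LYP-D3(BJ)/def2-SVP for both levels; a gap is called only where it is larger than 1.0 kcal/mol; electronic energy and the gas phase apply to every barrier here. At B3LYP-D3(BJ)/def2-SVP one finds a barrier of 8.7 kcal/mol for the cyclopropyl member and of 4.6 kcal/mol for the methoxymethyl member; the gap is 4.1 kcal/mol, and the lower barrier is the methoxymethyl member's. At B3LYP-D3(BJ)/def2-TZVP the calculation gives 12.3 kcal/mol for the cyclopropyl member and 8.3 kcal/mol for the methoxymethyl member; the gap is 4.0 kcal/mol, and the lower barrier is the methoxymethyl member's. Between B3LYP-D3(BJ)/def2-SVP and B3LYP-D3(BJ)/def2-TZVP the two barriers move by +3.6 kcal/mol (the cyclopropyl member) and +3.7 kcal/mol (the methoxymethyl member); taken as the methoxymethyl member's barrier less the cyclopropyl member's, the gap is -4.1 kcal/mol at B3LYP-D3(BJ)/def2-SVP and -4.0 kcal/mol at B3LYP-D3(BJ)/def2-TZVP, a move of 0.1 kcal/mol. Among 80 counted pairs that 107 reactions of the class form, a gap moves by 0.2 kcal/mol in the median where a barrier moves by 3.5 kcal/mol (sizes alone), and by 0.5 kcal/mol or less in eight pairs of ten; where the gap is called at B3LYP-D3(BJ)/def2-SVP, in 57 pairs, the order holds at B3LYP-D3(BJ)/def2-TZVP in 56, turns in none and is too close to call in 1; this pair is one of those counted. Turning to a further pair of the class, what the gap is at B3LYP-D3(BJ)/def2-SVP serves as the estimate at B3LYP-D3(BJ)/def2-TZVP, and eight of ten stay within 0.5 kcal/mol of that; against a gap's 0.2 kcal/mol, a barrier's own median move is 3.5 kcal/mol: twice as much or more; these numbers leave aside how near either level comes to the truth. With 0.1 kcal/mol, the move of this pair's gap lies within the allowance of 0.5 kcal/mol; the pair's order holds: the methoxymethyl member has the lower barrier at B3LYP-D3(BJ)/def2-SVP and at B3LYP-D3(BJ)/def2-TZVP.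

How often such an estimate holds was counted on some computed cases of the class; for further cases it may hold less often.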